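`C=C/[CH:5]=[CH:1]\[CH:6]=[CH:8]/[CH2:7]c1ccc(F)cc1>>C=C[CH2:5]/[CH:1]=[CH:6]\[CH:8]=[CH:7]\c1ccc(F)cc1`

`C=C/[CH:5]=[CH:1]\[CH:6]=[CH:8]/[CH2:7]Cc1ccccc1>>C=C[CH2:5]/[CH:1]=[CH:6]\[CH:8]=[CH:7]\Cc1ccccc1`

One class holds both reactions shown: taken from left to right as drawn, either one is a [1,5]-sigmatropic hydrogen shift.

The 4-fluorophenyl member and the benzyl member share one open chain of seven carbon atoms, with a terminal vinyl unit on C5 and the varied group on C7. On the left-hand side of each reaction, double bonds join C5 to C1 and C6 to C8, and C7 is a methylene carbon that bears H7. On the right-hand side, C5 is the methylene carbon that bears the former H7, and C7 is a carbon of a double bond with a single hydrogen on it. In both members the new bond is H7-C5, and H7-C7 is lost. C1-C5 drops to a single bond, and C8-C6 drops to a single bond. C6-C1 rises to a double bond, and C7-C8 rises to a double bond. The one group that differs stands on C7, an atom whose bonds change, on both sides of the reaction. In the 4-fluorophenyl member it is a benzene ring attached to C7 through a ring carbon, with fluorine on the opposite ring carbon. In the benzyl member a methylene carbon joins C7 to an unsubstituted phenyl ring, which stands one atom off C7.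

For both members the reaction energy is taken between the reactant and the product, each at its lowest located minimum, right-hand side less left-hand side; structures are not part of the comparison: reactants and products are the gas-phase ones in both media; lower means further towards the negative; at 1.0 kcal/mol or less apart, two reaction energies are too close to call; the reaction energies compared are electronic ones, from the single level B3LYP-D3(BJ)/def2-SVP.

The reaction energies in the gas phase are 0.8 kcal/mol (the 4-fluorophenyl member) and 6.8 kcal/mol (the benzyl member), so that the 4-fluorophenyl member lies 6.0 kcal/mol lower.

The 4-fluorophenyl member has a reaction energy of 0.8 kcal/mol in a conductor-like polarizable continuum model of acetonitrile, the benzyl member one of 6.9 kcal/mol; the difference comes to 6.1 kcal/mol, and the lower value belongs to the 4-fluorophenyl member.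

The difference, the benzyl member's reaction energy less the 4-fluorophenyl member's, is itself a reaction energy: that of a formal exchange, the benzyl member's reaction run forwards and the 4-fluorophenyl member's run backwards.

The step from the gas phase to the conductor-like model of acetonitrile changes the reaction energy of the 4-fluorophenyl member by 0.0 kcal/mol and that of the benzyl member by +0.1 kcal/mol; with its sign, the difference is +6.0 kcal/mol before and +6.1 kcal/mol after the change, 0.1 kcal/mol apart.

In this class, where 146 pairs of 105 reactions are counted, the median shift of a reaction energy is 0.4 kcal/mol in size, the median change of a difference 0.3 kcal/mol; eight in ten differences change by 0.7 kcal/mol or less; 81 pairs can be ranked in the gas phase, and in the conductor-like model of acetonitrile the ranking is unchanged in 62, reversed in none and lost, as too close, in 19; this pair was itself counted.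

For one more pair from the class, take the difference in the conductor-like model of acetonitrile to be its value in the gas phase: within 0.7 kcal/mol of that value eight times out of ten; the lower member stays the lower in 62 of 81 pairs that can be ranked; single reaction energies are shifted more, but less than twice as much: 0.4 kcal/mol against 0.3 kcal/mol in the median; the accuracy of the continuum model is not what these counts test.

This pair: a change of 0.1 kcal/mol in the difference, within the 0.7 kcal/mol that covers eight pairs in ten; the 4-fluorophenyl member stays the lower member, in the gas phase and in the conductor-like model of acetonitrile.

How often such an estimate holds was counted on some computed cases of the class; for further cases it may hold less often.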